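`C[C@@H]1[C@@H](S(C)(=O)=O)[C@H:4]2[CH:1]=[CH:3][C@@H:2]1[C:5](=O)[O:6]2`

Take the drawing first, and look at the atoms that will react. C4 carries O6, the ring oxygen of the lactone bridge, and its neighbour on the saturated edge bears the methylsulfonyl group. C2 carries C5, the carbonyl carbon of that bridge, and its neighbour on the saturated edge bears a methyl group. Between C4 and C2 runs the alkene unit, with C1 double-bonded to C3. Here is the step as drawn: `C[C@@H]1[C@@H](S(C)(=O)=O)[C@H:4]2[CH:1]=[CH:3][C@@H:2]1[C:5](=O)[O:6]2>>O=[C:5]=[O:6].C[C@@H]1[C@@H](S(C)(=O)=O)[CH:4]=[CH:1][CH:3]=[CH:2]1`.

Now hold the two sides against each other. C2-C5 breaks, and C4-O6 breaks. C1-C4 rises to a double bond, C2-C3 rises to a double bond, C5-O6 rises to a double bond, and C3-C1 drops to a single bond. The bridge leaves as carbon dioxide, and a six-membered ring with two double bonds remains. As drawn, from left to right, this step is a retro-Diels-Alder loss of carbon dioxide from the bicyclic adduct of a 2-pyrone and an alkene.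

What is open? How high is the barrier of this step? When one saddle point can be quoted as several numbers, which number do you mean? How far does it move with the kind of energy, and how far with the level?

For this lecture, barriers are counted from the reactant at its lowest located minimum; unless something else is named they are given in electronic energy, in the gas phase, at ωB97M-V/def2-TZVP//B3LYP-D3(BJ)/def2-SVP. The saddle point of our step has a barrier in electronic energy above the reactant at its lowest located minimum at ωB97M-V/def2-TZVP//B3LYP-D3(BJ)/def2-SVP in the gas phase that comes to 38.7 kcal/mol.

What happens when you leave the bare electronic energy? The next rung of the ladder brings a barrier in electronic energy with zero-point energy above the reactant at its lowest located minimum at ωB97M-V/def2-TZVP//B3LYP-D3(BJ)/def2-SVP in the gas phase that comes to 36.2 kcal/mol. After that you reach a barrier in enthalpy above the reactant at its lowest located minimum at ωB97M-V/def2-TZVP//B3LYP-D3(BJ)/def2-SVP in the gas phase that comes to 36.6 kcal/mol. One rung on stands a barrier in free energy (harmonic, 1 atm) above the reactant at its lowest located minimum at ωB97M-V/def2-TZVP//B3LYP-D3(BJ)/def2-SVP in the gas phase that comes to 35.7 kcal/mol. Change the treatment of the low modes, and you have a barrier in free energy (low modes after Grimme, 1 atm) above the reactant at its lowest located minimum at ωB97M-V/def2-TZVP//B3LYP-D3(BJ)/def2-SVP in the gas phase that comes to 35.8 kcal/mol.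

And the standard state? The standard state of a free energy for a dissolved species is a reference concentration of that species, in place of a reference pressure of the gas. On that footing the step has a barrier in free energy (harmonic, 1 M) above the reactant at its lowest located minimum at ωB97M-V/def2-TZVP//B3LYP-D3(BJ)/def2-SVP in the gas phase that comes to 35.7 kcal/mol. The final rung of this ladder is a barrier in free energy (low modes after Grimme, 1 M) above the reactant at its lowest located minimum at ωB97M-V/def2-TZVP//B3LYP-D3(BJ)/def2-SVP in the gas phase that comes to 35.8 kcal/mol.

You can also walk these rungs at the geometry's own level, in shifts. Take zero-point energy: at B3LYP-D3(BJ)/def2-SVP in the gas phase, electronic energy with zero-point energy in place of electronic energy lowers the barrier, counted from the reactant at its lowest located minimum, by 2.5 kcal/mol. Then enthalpy: at B3LYP-D3(BJ)/def2-SVP in the gas phase, enthalpy in place of electronic energy lowers the barrier, counted from the reactant at its lowest located minimum, by 2.1 kcal/mol. Then free energy: at B3LYP-D3(BJ)/def2-SVP in the gas phase, free energy (harmonic, 1 atm) in place of electronic energy lowers the barrier, counted from the reactant at its lowest located minimum, by 3.0 kcal/mol. For the other standard state, at B3LYP-D3(BJ)/def2-SVP in the gas phase, free energy (harmonic, 1 M) in place of electronic energy lowers the barrier, counted from the reactant at its lowest located minimum, by 3.0 kcal/mol.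

Now keep the geometries and change the method. What does each level say? On the geometries optimised at B3LYP-D3(BJ)/def2-SVP, the saddle point's and those of the minima on both sides, the barrier in electronic energy above the reactant at its lowest located minimum in the gas phase comes to 31.5 kcal/mol at B3LYP-D3(BJ)/def2-SVP, 31.4 kcal/mol at B3LYP/6-31G(d), 41.6 kcal/mol at M06-2X/6-31G(d), 39.3 kcal/mol at ωB97X-D/def2-SVP and 38.7 kcal/mol at ωB97M-V/def2-TZVP.

And the shifts against the geometry's own level? Take the first comparison: going from B3LYP-D3(BJ)/def2-SVP to B3LYP/6-31G(d)//B3LYP-D3(BJ)/def2-SVP, in electronic energy in the gas phase, moves the barrier, counted from the reactant at its lowest located minimum, by 0.1 kcal/mol, which counts as about the same. Next in line, going from B3LYP-D3(BJ)/def2-SVP to M06-2X/6-31G(d)//B3LYP-D3(BJ)/def2-SVP, in electronic energy in the gas phase, raises the barrier, counted from the reactant at its lowest located minimum, by 10.1 kcal/mol. Then the third: going from B3LYP-D3(BJ)/def2-SVP to ωB97X-D/def2-SVP//B3LYP-D3(BJ)/def2-SVP, in electronic energy in the gas phase, raises the barrier, counted from the reactant at its lowest located minimum, by 7.8 kcal/mol.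

Where does the step lead? The path shows a reaction energy in electronic energy between the minima at the two ends of the path at B3LYP-D3(BJ)/def2-SVP in the gas phase that comes to -8.3 kcal/mol. The step ends with a reaction energy in electronic energy between the minima at the two ends of the path at ωB97M-V/def2-TZVP//B3LYP-D3(BJ)/def2-SVP in the gas phase that comes to -4.5 kcal/mol.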